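You start with the bonds in `CCOc1ccc(-[n:1]2[n:2][n:8][c:7](C)[n:9]2)cc1>>CCOc1ccc([N-:1][N+:9]#[C:7]C)cc1.[N:2]#[N:8]`: C7-N8 and N1-N2 are the two that have to break, while C7-N9 and N2-N8 are already there and only change their order. The step drawn here, read from left to right, is a loss of dinitrogen from a 2,5-disubstituted tetrazole to a nitrile imine.

What is the reactant? It is a five-membered ring of four nitrogens and one carbon. Walk round it and you meet N1, N2, N8, C7 and N9, and N9 closes back onto N1. Which ring atoms carry substituents? Two of them do. N1 bears a benzene ring, and that benzene ring has an ethoxy group at the position para to N1. C7 bears a methyl group. N2, N8 and N9 carry no substituent at all.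

Now, where do you cut? C7-N8 breaks on one side of the ring and N1-N2 breaks on the other, and these two cuts lift out the neighbouring pair N2 and N8. That pair leaves as dinitrogen, with N2-N8 drawn as a triple bond. What remains of the ring? An open chain of N1, N9 and C7. In it, C7-N9 is drawn as a triple bond, N9 carries a formal positive charge and N1 carries a formal negative charge. Each product is neutral overall: dinitrogen carries no charge, and the two formal charges on the chain are equal and opposite. The benzene ring stays on N1 at one end of that chain, and the methyl group stays on C7 at the other. The benzene ring, its ethoxy group and the methyl group lie outside the bonds that change.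

The geometries come from B3LYP-D3(BJ)/def2-SVP; the barriers, electronic energies in the gas phase, count from the reactant at its lowest located minimum. The barrier of this step: 40.0 kcal/mol at B3LYP/def2-SVP; 40.1 kcal/mol at B3LYP-D3(BJ)/def2-SVP; the move, +0.1 kcal/mol. Of its class 171 steps are computed alike: for them that move has a median of -0.1 kcal/mol, and eight of ten lie between -0.6 kcal/mol and +0.2 kcal/mol: this step lies inside that span. Between B3LYP/def2-SVP and B3LYP-D3(BJ)/def2-SVP the class's median move is small, -0.1 kcal/mol: on a next step of this class computed alike it is the allowance that counts: 0.5 kcal/mol around the barrier at B3LYP/def2-SVP with the median added, as in eight of ten or more of these steps. For this step too the sum came within the allowance: 39.9 kcal/mol, 0.2 kcal/mol from its barrier at B3LYP-D3(BJ)/def2-SVP; with nothing added the two barriers lie 0.1 kcal/mol apart; this step is itself among the 171 steps counted.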